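The question is how high the barrier is when `O=[C:9]=[CH:8]Br` adds to `[O:5]=[CH:1]c1cc(F)cc(F)c1` to give `O=C1O[C@H](c2cc(F)cc(F)c2)[C@@H]1Br`, and what that figure depends on.

C8 bears a bromine and a hydrogen and is doubly bonded to C9, which carries the ketene oxygen. C1 is the aldehyde carbon, doubly bonded to O5, and it bears a phenyl ring with two fluorines. C8-C1 forms, C9-O5 forms, C8-C9 drops to a single bond and C1-O5 drops to a single bond. The product has a four-membered ring of three carbons and one oxygen.

The forecaster expected one concerted step. The forecaster reasoned that the bromine on C8 should make C9 more electrophilic and so ease the attack of O5. The forecaster judged the effect of the two fluorines on the barrier to be roughly balanced. For the reaction energy, the forecaster reasoned that trading two pi bonds for two sigma bonds should pay, and it thought that the four-membered ring and the lost conjugation of the aldehyde should take back part of that gain.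

Now the calculation. Unless something else is named, an energy here is an electronic energy at ωB97M-V/def2-TZVP on geometries from B3LYP-D3(BJ)/def2-SVP in the gas phase, and a barrier is counted from the separated molecules. For this step it arrives at a barrier in electronic energy above the separated molecules at ωB97M-V/def2-TZVP//B3LYP-D3(BJ)/def2-SVP in the gas phase that comes to 20.6 kcal/mol. The blind forecast of 29.0 kcal/mol for the barrier in electronic energy above the separated molecules at ωB97M-V/def2-TZVP//B3LYP-D3(BJ)/def2-SVP in the gas phase lies 8.4 kcal/mol over the calculated value. The step as a whole has a reaction energy of -33.4 kcal/mol in electronic energy between the separate, relaxed molecules of the two sides at ωB97M-V/def2-TZVP//B3LYP-D3(BJ)/def2-SVP in the gas phase. The blind forecast of -18.0 kcal/mol for the reaction energy in electronic energy between the separate, relaxed molecules of the two sides at ωB97M-V/def2-TZVP//B3LYP-D3(BJ)/def2-SVP in the gas phase lies 15.4 kcal/mol over the calculated value.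

The same saddle point carries other barriers. Zero-point energy comes in first, with a barrier in electronic energy with zero-point energy above the separated molecules at ωB97M-V/def2-TZVP//B3LYP-D3(BJ)/def2-SVP in the gas phase that comes to 21.7 kcal/mol. Enthalpy comes next, with a barrier in enthalpy above the separated molecules at ωB97M-V/def2-TZVP//B3LYP-D3(BJ)/def2-SVP in the gas phase that comes to 21.2 kcal/mol. Free energy then gives a barrier in free energy (harmonic, 1 atm) above the separated molecules at ωB97M-V/def2-TZVP//B3LYP-D3(BJ)/def2-SVP in the gas phase that comes to 34.3 kcal/mol.

The treatment of low modes after Grimme gives each vibration an entropy between that of a harmonic oscillator and that of a free rotor, closer to the rotor the softer the vibration, while zero-point energy and enthalpy stay harmonic. This treatment yields a barrier in free energy (low modes after Grimme, 1 atm) above the separated molecules at ωB97M-V/def2-TZVP//B3LYP-D3(BJ)/def2-SVP in the gas phase that comes to 35.5 kcal/mol. Changing the standard state gives a barrier in free energy (low modes after Grimme, 1 M) above the separated molecules at ωB97M-V/def2-TZVP//B3LYP-D3(BJ)/def2-SVP in the gas phase that comes to 33.6 kcal/mol.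

All of these count from the separated molecules. The two partners also form a complex, and from that zero the calculation has a barrier in electronic energy above the complex of the two partners at ωB97M-V/def2-TZVP//B3LYP-D3(BJ)/def2-SVP in the gas phase that comes to 25.4 kcal/mol. The free-energy counterpart is a barrier in free energy (low modes after Grimme, 1 M) above the complex of the two partners at ωB97M-V/def2-TZVP//B3LYP-D3(BJ)/def2-SVP in the gas phase that comes to 27.6 kcal/mol. Counted from the complex of the two partners the barrier in electronic energy at B3LYP-D3(BJ)/def2-SVP in the gas phase is 6.4 kcal/mol higher than counted from the separated molecules. Keep basis-set superposition in mind: with a double-zeta basis, partners that sit close use each other's basis functions, so the complex and the saddle point both come out a few kcal/mol too low relative to the separated molecules.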